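In `[CH:4]#[N+:5][CH2-:7].C/[CH:8]=[CH:9]/C=O>>C[C@@H:8]1[CH:4]=[N:5][CH2:7][C@H:9]1C=O` the bonds to be made are C4-C8 and C7-C9. The step drawn here, read from left to right, is a 1,3-dipolar cycloaddition of a nitrile ylide to an alkene.

What does the first molecule bring? The ylide `[CH:4]#[N+:5][CH2-:7]` is a chain of three heavy atoms, C4, N5 and C7. C4 bears one hydrogen and is joined to N5 by a triple bond. N5 carries the positive formal charge. C7 is a methylene end with two hydrogens, and it carries the negative formal charge.

What does the second molecule bring? The alkene `C/[CH:8]=[CH:9]/C=O` is an aldehyde whose double bond joins C8 and C9. C8 bears a methyl group and one hydrogen. C9 bears the formyl group and one hydrogen. The methyl and formyl groups are drawn on opposite sides of that double bond.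

Which atoms are joined? C4-C8 forms between the hydrogen-bearing end of the ylide and the carbon with the methyl group. C7-C9 forms between the methylene end and the carbon with the formyl group.

What has to give way? No bond is lost altogether. C8-C9 drops to a single bond. The carbon-nitrogen triple bond of the ylide appears as a double bond in the product.

What is new in the product `C[C@@H:8]1[CH:4]=[N:5][CH2:7][C@H:9]1C=O`? It holds a five-membered ring of four carbons and one nitrogen, and it carries no formal charges. The ring contains an imine double bond. C8 now bears the methyl group and C9 the formyl group, and each of these two carbons is drawn as a stereocentre.

Geometries from B3LYP-D3(BJ)/def2-SVP; on them electronic energies in the gas phase, barriers from the complex of the two partners. The two molecules first bind to a complex that lies 6.1 kcal/mol below them at B3LYP-D3(BJ)/def2-SVP; from the separated molecules the saddle point stands at 0.6 kcal/mol: the barriers here count from the complex, where the climb starts. One caution: in a basis of this size each partner borrows the other's basis functions once the two are close, which lowers the complex and the transition state by a few kcal/mol against the separated molecules (basis-set superposition). Between B3LYP-D3(BJ)/def2-SVP and ωB97M-V/def2-TZVP this step's barrier moves by +1.7 kcal/mol: from 6.7 kcal/mol to 8.4 kcal/mol. Of its class 193 steps are computed alike: for them that move has a median of +1.3 kcal/mol, and eight of ten lie between +0.5 kcal/mol and +1.9 kcal/mol: this step lies inside that span. Add the class's median to a barrier at B3LYP-D3(BJ)/def2-SVP: in eight of ten or more of these steps the sum lay within 0.8 kcal/mol of the barrier at ωB97M-V/def2-TZVP; on a next step of the class allow for as much. This step's own sum, 8.0 kcal/mol, misses its barrier at ωB97M-V/def2-TZVP by 0.4 kcal/mol: within the allowance; with nothing added the two barriers lie 1.7 kcal/mol apart; this step is one of the 193 steps counted.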